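`CCCc1cccc(-[c:9]2[n:2][s:5][c:1](=O)[o:6]2)c1`

Start with what you can read off the board. The heterocycle has five ring atoms: C9, N2, S5, C1 and O6, in that order. C9 carries a benzene ring, and C1 carries a carbonyl oxygen. You have the propyl member, `CCCc1cccc(-c2nsc(=O)o2)c1`, and the acetyl member, `CC(=O)c1cccc(-c2nsc(=O)o2)c1`. What breaks? In `CCCc1cccc(-[c:9]2[n:2][s:5][c:1](=O)[o:6]2)c1>>CCCc1cccc([C:9]#[N+:2][S-:5])c1.O=[C:1]=[O:6]`, C9-O6 and S5-C1 break, and carbon dioxide leaves. Where is the change? The propyl or acetyl group sits on the benzene ring, meta to the carbon that bears C9. It stands on no reacting atom and on no neighbour of one.

What would the structures lead you to expect? The forecaster reasoned that a meta group would act on that carbon only by a weak inductive pull or push. The forecaster judged the acetyl group a modest pull and the propyl group a weak push. The forecaster expected such a remote change to shift the barrier only marginally. The forecaster mistakenly took an electron-poor aryl ring to make C9 slightly more willing to release O6, when such a ring makes it less willing, and on that premise expected the acetyl barrier to be nudged a little downward. The forecaster expected the two barriers to be about the same, with the acetyl member very slightly lower.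

What does the calculation give? The level is ωB97M-V/def2-TZVP//B3LYP-D3(BJ)/def2-SVP in the gas phase and the energies are given in electronic energy, unless something else is named; a barrier is counted from the reactant at its lowest located minimum. The blind forecast that the two barriers would come out about the same does not hold: the barrier in electronic energy above the reactant at its lowest located minimum at ωB97M-V/def2-TZVP//B3LYP-D3(BJ)/def2-SVP in the gas phase for the propyl member, 41.0 kcal/mol, is lower than that for the acetyl member, 42.3 kcal/mol. Now the distance between the two. The barrier in electronic energy above the reactant at its lowest located minimum at ωB97M-V/def2-TZVP//B3LYP-D3(BJ)/def2-SVP in the gas phase of the propyl member lies 1.3 kcal/mol below that of the acetyl member. The blind forecast of 0.4 kcal/mol for the gap between the two barriers in electronic energy above the reactant at its lowest located minimum at ωB97M-V/def2-TZVP//B3LYP-D3(BJ)/def2-SVP in the gas phase came out 0.9 kcal/mol too small.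

Turn now to each transition state. Bond orders are Wiberg bond orders in the IAO basis, at B3LYP-D3(BJ)/def2-SVP. The substituted ring is joined to C9. The bond to ask about next is C9-O6, and then S5-C1. How long are they, and how far has each come? The two members are about the same in the C9-O6 distance, the S5-C1 distance, the share of its change in bond order that C9-O6 has made and the share of its change in bond order that S5-C1 has made, all at the transition state. Which bond is further along in each member? At the transition state of the propyl member, S5-C1 is less advanced than C9-O6. At the transition state of the acetyl member, S5-C1 is less advanced than C9-O6. Where does the saddle point sit on the path? The transition state is late in both members. And where does the step end? The reaction energy in electronic energy between the separate, relaxed molecules of the two sides at ωB97M-V/def2-TZVP//B3LYP-D3(BJ)/def2-SVP in the gas phase for the acetyl member, 22.5 kcal/mol, and that for the propyl member, 21.7 kcal/mol, are about the same. One last question: what do the two barriers look like at the level of the geometries? The barrier in electronic energy above the reactant at its lowest located minimum at B3LYP-D3(BJ)/def2-SVP in the gas phase for the propyl member, 33.5 kcal/mol, is lower than that for the acetyl member, 34.7 kcal/mol.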